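Notes to self on one step, as drawn: `c1nc2[C@@H]([N:6](Cc3nc4cccc(N5CCN(C)CC5)n4c3)CC(C)C)CCCc2cc1.C=C[CH2:1][Br:4]>>C=C[CH2:1][N@@+:6](Cc1cn2c(N3CCN(C)CC3)cccc2n1)(CC(C)C)[C@H]1CCCc2cccnc21.[Br-:4]`. N6 carries three carbon groups: an isobutyl group, a methylene that links it to a fused bicyclic ring system, and a ring carbon bearing one hydrogen. That ring is a saturated six-membered ring fused to a pyridine, and the fused bicycle has a methylpiperazine on its six-membered ring. C1 is a methylene bearing Br4 and a vinyl group. Between the two sides, N6-C1 forms and C1-Br4 breaks. In the product N6 has four carbon groups and a formal positive charge, and Br4 stands alone as the bromide anion. The step is a displacement of halide from an alkyl halide by a tertiary amine.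

One saddle point, then, and the open questions are plain. How high is it? What happens to that number when the kind of energy changes? And what happens when the zero changes?

Convention for these notes: energies are gas-phase electronic energy, measured from the separate molecules, unless noted. OrbMol v2 (a neural network potential) produced both energies and geometries.

The computation shows a 23.1 kcal/mol barrier in electronic energy above the separated molecules. That is the bare number. The path was followed from one initial conformer.

Next kind of energy: free energy. The treatment of low modes used here places each vibration's entropy between that of a harmonic oscillator and that of a free rotor, the softer the vibration the closer to the rotor, while zero-point energy and enthalpy stay harmonic. On the scale of free energy (low modes after Grimme, at 298 K and 1 atm), the barrier from the separate molecules is 17.0 kcal/mol above its value in electronic energy. The computed value is a 40.1 kcal/mol barrier in free energy above the separated molecules.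

Now the zero. From where is the barrier counted? Two partners meet here, which gives two candidates: the molecules apart, or the two of them lying together at a minimum. From the complex of both partners the electronic barrier is 4.7 kcal/mol higher than from the separate molecules. In the calculation the saddle point has a 27.8 kcal/mol barrier in electronic energy above the partners' complex. For free energy, the same saddle point has a 30.8 kcal/mol barrier in free energy above the complex of both partners. The potential approximates ωB97M-V with def2-TZVPD.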